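`CCC(=O)c1ccc([C:2]#[N+:7][S-:6])cc1.Cl[C:3]#[CH:5]`

Start with what hangs on the reacting atoms. C2 carries a benzene ring, and para to that link the ring carries a propanoyl group, an ethyl ketone. C3 carries chlorine and C5 carries hydrogen, so the two alkyne carbons have different ends. As drawn: `CCC(=O)c1ccc([C:2]#[N+:7][S-:6])cc1.Cl[C:3]#[CH:5]>>CCC(=O)c1ccc(-[c:2]2[n:7][s:6][cH:5][c:3]2Cl)cc1`. The step drawn here, read from left to right, is a 1,3-dipolar cycloaddition of a nitrile sulfide to an alkyne.

The nitrile sulfide is the chain of C2, N7 and S6. C2 is triple-bonded to N7, N7 has a formal plus charge, and S6 has a formal minus charge and is bonded to N7 alone. The partner is chloroacetylene, a very small molecule: C3 and C5 joined by a triple bond, with one substituent on each.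

Two bonds form, C2-C3 and S6-C5. The carbon end of the chain therefore meets the chlorine-bearing alkyne carbon, and the sulfur end meets the hydrogen-bearing one. Nothing breaks as drawn: C2-N7 and C3-C5 each keep their two atoms joined, and each goes from a triple bond to a bond inside the new ring. The benzene ring and the propanoyl group have no bond among those that change, and the ketone carbonyl stays as it was.

The product is a neutral molecule with a new five-membered isothiazole ring. In it, C2 bears the aryl group, C3 bears chlorine and C5 bears hydrogen, while S6 is now bonded to both N7 and C5.

Both barriers are electronic energies in the gas phase, counted from the separated molecules, on geometries from B3LYP-D3(BJ)/def2-SVP. At B3LYP-D3(BJ)/def2-SVP this step's barrier is 8.6 kcal/mol, at B3LYP-D3(BJ)/def2-TZVP 10.9 kcal/mol: a move by +2.3 kcal/mol. Over 298 steps of the class, computed alike, that change has a median of +2.4 kcal/mol; its middle eight tenths run from +1.8 kcal/mol to +3.4 kcal/mol: this step lies inside that span. In eight of ten or more of these steps the class's median, added to the barrier at B3LYP-D3(BJ)/def2-SVP, gave the barrier at B3LYP-D3(BJ)/def2-TZVP to within 1.0 kcal/mol: on a next step of the class computed alike allow for that much. This step's own sum, 11.0 kcal/mol, misses its barrier at B3LYP-D3(BJ)/def2-TZVP by 0.1 kcal/mol: within the allowance.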